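What barrier does the step below carry, and what margin belongs to an estimate for a further step of its class? Next to the reacting atoms, the drawing `FC(F)[C:5]#[N+:3][S-:1].c1csc([CH:8]=[O:2])c1>>FC(F)[C:5]1=[N:3][S:1][O:2][C@H:8]1c1cccs1` shows a difluoromethyl group on C5 and a thiophene ring on C8. The step drawn here, read from left to right, is a 1,3-dipolar cycloaddition of a nitrile sulfide to a carbonyl group. This way round is one of two ways in which these two partners could add; calculation alone does not settle which way such partners take in an experiment. The first molecule holds a chain of three atoms, C5, N3 and S1: C5 is triple-bonded to N3, N3 bears a formal positive charge and S1 a formal negative charge. The second molecule is an aldehyde: C8 bears one hydrogen, is double-bonded to O2 and is attached to the thiophene ring through the ring carbon next to the ring sulfur. Two bonds form between the molecules. C5-C8 forms between the carbon end of the chain and the aldehyde carbon, and S1-O2 forms between the sulfur end of the chain and the aldehyde oxygen. C8-O2 drops to a single bond, and the triple bond C5-N3 becomes a double bond. The product is a neutral five-membered ring. In it, C8 bears the hydrogen, the thiophene ring, O2 and C5, and is a stereocentre, drawn as a single configuration. Both barriers count from the separated molecules, at B3LYP-D3(BJ)/def2-SVP, with geometries and harmonic frequencies of that level, as ideal gases at 298.15 K and 1 atm each; in this class two molecules meet at the saddle point. The Gibbs free energy of activation is the electronic barrier plus the changes in zero-point energy and thermal enthalpy, plus the entropy term, which is minus the temperature times the change in entropy. +14.0 kcal/mol: that is the correction of this step, whose barrier is 13.5 kcal/mol in electronic energy and 27.5 kcal/mol in free energy. The entropy term alone comes to +13.7 kcal/mol: at the saddle point two molecules move as one unit, and free motion has turned into vibration. With 52 of the class's steps counted the median correction is +13.8 kcal/mol; four in five range from +12.3 kcal/mol to +15.1 kcal/mol; the step told here lies inside that range. For a further step of the class: its electronic barrier plus 13.8 kcal/mol, margin 1.5 kcal/mol: enough in at least four of five counted steps. For this step the sum is 27.3 kcal/mol, the computed barrier 27.5 kcal/mol: a gap of 0.2 kcal/mol, inside the margin.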